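Bonds to make in `FC(F)(F)C(F)(F)[C:7](/[CH:1]=[CH:3]/COC[CH:9]=[CH2:8])=[CH2:4]>>FC(F)(F)C(F)(F)[C:7]1=[CH:1][C@@H:3]2COC[C@H:9]2[CH2:8][CH2:4]1`: C3-C9 and C4-C8 form, and no bond breaks outright. C3-C1, C7-C4 and C9-C8 each drop to a single bond, and C1-C7 rises to a double bond. The pentafluoroethyl group stays on C7. The drawn product has a six-membered ring of C1, C3, C9, C8, C4 and C7, fused at C3-C9 to a five-membered ring that holds the ether oxygen.

As drawn, from left to right, this step is an intramolecular Diels-Alder reaction.

Note to self on the setup: the saddle point and the minima on both sides were optimised at B3LYP-D3(BJ)/def2-SVP in gas phase, and at the saddle point the ring fusion is trans. Every other level here is a single point on those geometries. Open questions: how high is the barrier at the optimisation level, what is the reaction energy there, and how far do both numbers differ from level to level?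

Unless the sentence names something else, read every energy as electronic energy at B3LYP-D3(BJ)/def2-SVP in the gas phase and every barrier as measured from the reactant at its lowest located minimum.

For the step itself, the calculation finds a barrier of 18.0 kcal/mol above the reactant at its lowest located minimum, in electronic energy at B3LYP-D3(BJ)/def2-SVP in the gas phase. From reactant to product, it has a reaction energy of -36.6 kcal/mol between the reactant and the product, each at its lowest located minimum, in electronic energy at B3LYP-D3(BJ)/def2-SVP in the gas phase.

Now the single points, one functional at a time. B3LYP/def2-SVP shares its basis set with the optimisation level. This single point carries a barrier of 24.8 kcal/mol above the reactant at its lowest located minimum, in electronic energy at B3LYP/def2-SVP//B3LYP-D3(BJ)/def2-SVP in the gas phase. Its product end stands at a reaction energy of -32.4 kcal/mol between the reactant and the product, each at its lowest located minimum, in electronic energy at B3LYP/def2-SVP//B3LYP-D3(BJ)/def2-SVP in the gas phase. Set beside the starting level, in electronic energy in the gas phase, the change from B3LYP-D3(BJ)/def2-SVP to B3LYP/def2-SVP//B3LYP-D3(BJ)/def2-SVP raises the barrier, counted from the reactant at its lowest located minimum, by 6.8 kcal/mol.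

M06-2X/6-31G(d) brings another functional and another basis set. Here the step has a barrier of 19.7 kcal/mol above the reactant at its lowest located minimum, in electronic energy at M06-2X/6-31G(d)//B3LYP-D3(BJ)/def2-SVP in the gas phase. The product end comes with a reaction energy of -42.0 kcal/mol between the reactant and the product, each at its lowest located minimum, in electronic energy at M06-2X/6-31G(d)//B3LYP-D3(BJ)/def2-SVP in the gas phase. For the shift, in electronic energy in the gas phase, the change from B3LYP-D3(BJ)/def2-SVP to M06-2X/6-31G(d)//B3LYP-D3(BJ)/def2-SVP raises the barrier, counted from the reactant at its lowest located minimum, by 1.7 kcal/mol.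

Next, one functional on two basis sets. On the first basis set, I get a barrier of 21.4 kcal/mol above the reactant at its lowest located minimum, in electronic energy at ωB97X-D/def2-SVP//B3LYP-D3(BJ)/def2-SVP in the gas phase. Its product end shows a reaction energy of -45.4 kcal/mol between the reactant and the product, each at its lowest located minimum, in electronic energy at ωB97X-D/def2-SVP//B3LYP-D3(BJ)/def2-SVP in the gas phase. Against the starting level, in electronic energy in the gas phase, the change from B3LYP-D3(BJ)/def2-SVP to ωB97X-D/def2-SVP//B3LYP-D3(BJ)/def2-SVP raises the barrier, counted from the reactant at its lowest located minimum, by 3.4 kcal/mol.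

On the other basis set, the step has a barrier of 22.6 kcal/mol above the reactant at its lowest located minimum, in electronic energy at ωB97X-D/6-311+G(d,p)//B3LYP-D3(BJ)/def2-SVP in the gas phase. The product end stands at a reaction energy of -41.1 kcal/mol between the reactant and the product, each at its lowest located minimum, in electronic energy at ωB97X-D/6-311+G(d,p)//B3LYP-D3(BJ)/def2-SVP in the gas phase. Again for the shift, in electronic energy in the gas phase, the change from B3LYP-D3(BJ)/def2-SVP to ωB97X-D/6-311+G(d,p)//B3LYP-D3(BJ)/def2-SVP raises the barrier, counted from the reactant at its lowest located minimum, by 4.6 kcal/mol.

Remaining single point: ωB97M-V/def2-TZVP, with its own functional and basis set. It carries a barrier of 22.4 kcal/mol above the reactant at its lowest located minimum, in electronic energy at ωB97M-V/def2-TZVP//B3LYP-D3(BJ)/def2-SVP in the gas phase. The product end comes with a reaction energy of -40.0 kcal/mol between the reactant and the product, each at its lowest located minimum, in electronic energy at ωB97M-V/def2-TZVP//B3LYP-D3(BJ)/def2-SVP in the gas phase. Last shift to note down: in electronic energy in the gas phase, the change from B3LYP-D3(BJ)/def2-SVP to ωB97M-V/def2-TZVP//B3LYP-D3(BJ)/def2-SVP raises the barrier, counted from the reactant at its lowest located minimum, by 4.4 kcal/mol.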